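`[CH:8]#[CH:1].COc1cccc([S:9][OH:5])c1`

C8-H5 and C1-S9 have to be made and O5-H5 has to be broken in `[CH:8]#[CH:1].COc1cccc([S:9][OH:5])c1>>COc1cccc([S@@:9]([CH:1]=[CH2:8])=[O:5])c1`. As drawn, from left to right, this step is a syn addition of a sulfenic acid to an alkyne over five centres, giving the vinyl sulfoxide. The alkyne `[CH:8]#[CH:1]` has C8 and C1 joined by a triple bond, and each of these two carbons carries one hydrogen and no other substituent. The sulfenic acid `COc1cccc([S:9][OH:5])c1` is a benzene ring with two substituents meta to each other: a methoxy group and S9. S9 has single bonds to its ring carbon and to O5, and O5 carries H5. H5 is the atom that changes partners: O5-H5 breaks and C8-H5 forms, which places this hydrogen on one alkyne carbon. C1-S9 forms at the other alkyne carbon, and C8-C1 drops from a triple to a double bond. The sulfur-oxygen bond, single in the acid, is drawn double in the product. New in `[CH2:8]=[CH:1][S@@:9](=[O:5])c1cccc(OC)c1` is a vinyl group on sulfur: C1 bears S9 and its one hydrogen, and C8 bears the former H5 and its original hydrogen. S9 now bears the aryl ring, C1 and a doubly bonded O5, and it is drawn as a stereocentre. The class here is one where two molecules meet at the saddle point; the barriers stand above the separated molecules, and B3LYP-D3(BJ)/def2-SVP supplied energies, geometries and harmonic frequencies, for ideal gases at 298.15 K, 1 atm each. A free energy of activation holds more than the electronic barrier: the changes in zero-point energy and thermal enthalpy, and the entropy change times minus the temperature. A barrier of 16.2 kcal/mol in free energy stands beside this step's electronic barrier of 7.4 kcal/mol: the correction is +8.8 kcal/mol. By itself the entropy term is +11.1 kcal/mol: two molecules that moved freely are one unit at the saddle point, and that motion is now vibration. The median of the corrections over 338 counted steps of this class is +10.7 kcal/mol; between +9.4 kcal/mol and +12.2 kcal/mol lie four of five; the step told here lies under that range. Expect a further step's barrier in free energy to be its electronic barrier plus 10.7 kcal/mol, with a margin of 1.5 kcal/mol, as in at least four of five counted steps of the class. 7.4 kcal/mol plus 10.7 kcal/mol makes 18.1 kcal/mol; computed: 16.2 kcal/mol; the gap, 1.9 kcal/mol, lies outside the margin.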